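The forecaster reasoned from `COc1ccc([C:4]2=[CH:1][CH2:5]N(C)[CH2:6]2)cc1>>COc1ccc(-[c:4]2[cH:1][cH:5]n(C)[cH:6]2)cc1.[H][H]` that H5 and H6 should leave as one molecule of dihydrogen from the two ends of the chain C5, C1, C4, C6, with their electrons folding into the ring. For my notes, the starting ring is `COc1ccc(C2=CCN(C)C2)cc1` and the ring left behind is `COc1ccc(-c2ccn(C)c2)cc1`.

Reading the drawing: the ring has five atoms, namely the nitrogen, C5, C1, C4 and C6. C4 bears the methoxyphenyl group and the nitrogen bears a methyl group. C5 and C6 are the two methylene carbons on either side of the nitrogen. Each of them holds two hydrogens at the start and gives up one. H5 and H6 begin on different carbons, so the new bond has to span the ring. H5-C5 and C6-H6 break and H5-H6 forms. C5-C1 and C4-C6 gain double-bond character, while C1-C4 drops to a single bond. The methoxyphenyl and methyl groups are on neither list of changing bonds.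

As drawn, from left to right, this step is a loss of dihydrogen from a five-membered ring (a 1,4-elimination across the ring).

Now the forecast for the cost. The forecaster reasoned that H5-C5 and C6-H6 must stretch at once while H5 and H6 pair up from far apart across the ring. It expected a strongly distorted ring, and it thought that this distortion must be paid for in energy. The drive toward the product ring was expected to be real but moderate, and it should ease the barrier only slightly.

The forecast for the geometry comes next. Both bonds to the leaving hydrogens should be stretched well beyond their normal length at the saddle point. The forecaster reasoned that hydrogen pairing should run ahead of the rupture at carbon, so the new H5-H6 contact should already be short. The forecaster argued that the nitrogen and the aryl group would make the developing ring comfortable earlier along the path, so it expected a central transition state.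

Time for the calculation. Energies are given in electronic energy at ωB97M-V/def2-TZVP//B3LYP-D3(BJ)/def2-SVP in the gas phase, unless something else is named, and a barrier is counted from the minimum at the reactant end of the path.

What is the overall balance of the step? The calculation has a reaction energy in electronic energy between the minima at the two ends of the path at ωB97M-V/def2-TZVP//B3LYP-D3(BJ)/def2-SVP in the gas phase that comes to 5.3 kcal/mol.

Does a surrounding medium matter for the climb? Going from the gas phase to a conductor-like polarizable continuum model of acetonitrile at B3LYP-D3(BJ)/def2-SVP, in electronic energy, lowers the barrier, counted from the reactant at its lowest located minimum, by 1.3 kcal/mol. Going from the gas phase to a conductor-like polarizable continuum model of toluene at B3LYP-D3(BJ)/def2-SVP, in electronic energy, moves the barrier, counted from the reactant at its lowest located minimum, by 0.7 kcal/mol, which counts as about the same.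

Now the height itself, across the functionals. With the saddle point and the minima on both sides kept as optimised at B3LYP-D3(BJ)/def2-SVP, the barrier in electronic energy above the minimum at the reactant end of the path in the gas phase comes to 46.0 kcal/mol at B3LYP-D3(BJ)/def2-SVP, 46.7 kcal/mol at B3LYP-D3(BJ)/def2-TZVP, 49.0 kcal/mol at M06-2X/def2-TZVP, 45.2 kcal/mol at PBE0-D3(BJ)/def2-TZVP and 48.1 kcal/mol at ωB97M-V/def2-TZVP. The blind forecast of 45.0 kcal/mol for the barrier in electronic energy above the minimum at the reactant end of the path at ωB97M-V/def2-TZVP//B3LYP-D3(BJ)/def2-SVP in the gas phase lies 3.1 kcal/mol under the calculated value.

On to the saddle point geometry, beginning with the bond being made. The optimised structure has H5-H6 measuring 1.12 Å at the transition state, and the path ends with H5-H6 measuring 0.76 Å at the product end of the path. The blind forecast of 1.02 Å for H5-H6 at the transition state is 0.10 Å shorter than the calculated value and counts as a hit.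

Then the bond at C5. It starts with H5-C5 measuring 1.12 Å at the reactant end of the path and arrives at H5-C5 measuring 1.52 Å at the transition state. The forecast of 1.48 Å for H5-C5 is 0.04 Å shorter than the calculated value and counts as a hit.

The partner bond at C6 runs from C6-H6 measuring 1.12 Å at the reactant end of the path to C6-H6 measuring 1.49 Å at the transition state. H5-C5 at the transition state, 1.52 Å, and C6-H6, 1.49 Å, are about the same.

Lengths alone leave the electrons open, so I turn to the bonding. Bond orders are Wiberg bond orders in the IAO basis and charges are IAO charges, at B3LYP-D3(BJ)/def2-SVP. The pair of leaving hydrogens shares a bond order of 0.40 for H5-H6 at the transition state. The two bonds to carbon show a bond order of 0.47 for H5-C5 and a bond order of 0.49 for C6-H6. Inside the ring, the carbon framework has a bond order of 1.22 for C5-C1, a bond order of 1.17 for C4-C6 and a bond order of 1.58 for C1-C4.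

What about charge on the two hydrogens? H5 goes from 0.09 e on H5 at the reactant end of the path to -0.03 e on H5 at the transition state. H6 goes from 0.09 e on H6 at the reactant end of the path to -0.02 e on H6 at the transition state.

Last question: where on the path does the saddle point stand? H5-H6 has covered 40% of the way to its product bond order. H5-C5 has covered 49% of the way to its product bond order, and C6-H6 has covered 47% of the way to its product bond order. By this measure, the forecast that hydrogen pairing would run ahead of the rupture at carbon does not hold. On average the three forming and breaking bonds stand at 45% of their change in bond order. Along the path the bonds change in one stage, and along the path H5-C5 and C6-H6 change together. The blind forecast that the transition state would be central holds: the transition state is central.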